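`[CH2:5]=[NH+:3][CH2-:4].CC(=O)N(C)[CH:2]=[CH2:1]`

The bonds to be made are C5-C1 and C4-C2, and we draw them in the reaction `[CH2:5]=[NH+:3][CH2-:4].CC(=O)N(C)[CH:2]=[CH2:1]>>CC(=O)N(C)[C@@H:2]1[CH2:4][NH:3][CH2:5][CH2:1]1`. Let us take the left side apart on the board. One partner is `[CH2:5]=[NH+:3][CH2-:4]`, a chain of three atoms, C5, N3 and C4, with the formal positive charge on N3 and the formal negative charge on C4. The other is `CC(=O)N(C)[CH:2]=[CH2:1]`, where C2 carries a nitrogen with a methyl group and an acetyl group, and C1 is a bare methylene end. Two bonds form and none has to break outright. C5-N3 drops to a single bond. C1-C2 drops to a single bond. Reading around the product, we pass through C2, C4, N3, C5 and C1, and that is a ring of five atoms with the acetyl-bearing nitrogen hanging on C2.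

Where, then, is the fork? The bonds are the same on both paths, and the difference lies in the name each path goes by. Path 1 is the endo path and path 2 the exo path. At the end of path 1 stands `CC(=O)N(C)[C@@H:2]1[CH2:1][CH2:5][NH:3][CH2:4]1`, and at the end of path 2 stands `CC(=O)N(C)[C@H:2]1[CH2:1][CH2:5][NH:3][CH2:4]1`, two drawings that are mirror images. The hand drawn is arbitrary, since each path gives both enantiomers. We have three questions to put up here. How high is each saddle point over the common start? Can the two heights be told apart? And what, at the transition states themselves, differs from one path to the other?

Two conventions go up in the corner of the board. For the energies, unless something else is named, barriers are counted from the separated molecules and given in electronic energy, in the gas phase, at ωB97M-V/def2-TZVP//B3LYP-D3(BJ)/def2-SVP. For the electrons, by bond order is meant the Wiberg bond order in the IAO basis, by charge the IAO charge, at B3LYP-D3(BJ)/def2-SVP.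

Now we walk from the separated partners toward the saddle points, on both paths at once. Where on the way do they stand? The transition state is early in both paths. With that placed, we can write the height of each. The barrier in electronic energy above the separated molecules at ωB97M-V/def2-TZVP//B3LYP-D3(BJ)/def2-SVP in the gas phase on path 2, 2.5 kcal/mol, and that on path 1, 2.9 kcal/mol, are about the same. Let us put the two side by side and take the gap between them: the barrier in electronic energy above the separated molecules at ωB97M-V/def2-TZVP//B3LYP-D3(BJ)/def2-SVP in the gas phase of path 1 and that of path 2 lie 0.4 kcal/mol apart, which counts as about the same. Can we name one path from this? Path 2 and path 1 lie too close to name a winner. We also look along to the end of each path, at the two products. The reaction energy in electronic energy between the separate, relaxed molecules of the two sides at ωB97M-V/def2-TZVP//B3LYP-D3(BJ)/def2-SVP in the gas phase on path 2, -68.6 kcal/mol, and that on path 1, -68.7 kcal/mol, are about the same. The small gap between them can only come from the conformers computed.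

Back to the transition states, one question at a time. Which quantities there tell the two paths apart? The two paths are about the same in the share of its change in bond order that C5-C1 has made, the share of its change in bond order that C4-C2 has made, the charge on C5, the charge on C1 and the charge on C2, all at the transition state. Our attention turns to C4, the atom that is closing onto C2. The charge on C4 at the transition state of path 1, -0.29 e, is more positive than that at the transition state of path 2, -0.32 e. On path 1 we can also ask how the two new bonds stand against each other, and at the transition state of path 1, C5-C1 and C4-C2 are about equally far along.

One last pair of values belongs on the board, from the functional that gave the geometries. The barrier in electronic energy above the separated molecules at B3LYP-D3(BJ)/def2-SVP in the gas phase on path 2, -0.3 kcal/mol, and that on path 1, -0.1 kcal/mol, are about the same.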